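The forecaster's first thought began with this drawing: `FC(F)(F)c1cccc([C@H:3]([CH:9]=[CH2:4])[S:6][C:8]#[N:2])c1>>FC(F)(F)c1cccc(/[CH:3]=[CH:9]/[CH2:4][N:2]=[C:8]=[S:6])c1`. The forecaster pictured six atoms joined in one cyclic array, with no intermediate along the way.

The step drawn here, read from left to right, is a [3,3]-sigmatropic rearrangement of an allylic cyanate or thiocyanate to an isocyanate or isothiocyanate.

What can anyone read off the structures? S6 sits on C3, and C3 also carries the aryl ring and the vinyl arm made of C9 and C4. S6 also holds C8, and C8 holds N2 through a triple bond. A trifluoromethyl group stands meta on the ring. On the right of the arrow, N2-C4 forms and S6-C3 breaks. C3-C9 rises to a double bond and C9-C4 drops to a single bond. C8-S6 rises to a double bond, and N2-C8 passes from triple to double as drawn.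

From there the forecast went on to the bonds themselves. The forecaster reasoned that the aryl ring on C3 would ease the cleavage of S6-C3. It reasoned that the trifluoromethyl group would take back a modest part of that help. The forecaster argued that large and polarizable sulfur would be the more loosely bound partner. The breaking bond should then be long and quite advanced at the transition state. The nitrogen-carbon bond forming at C4 should be comparatively tight. The forecaster judged that the stretch at sulfur would make the saddle look balanced overall, and that the transition state would be central. The forecaster inferred a definite barrier and a definite distance for each of the two bonds from these considerations.

What has to be known to test all this? The place to begin is the geometry, since any claim about a stretched bond needs a starting length. The breaking bond opens the path with S6-C3 measuring 1.91 Å at the reactant end of the path. The optimised structure of the saddle point has S6-C3 measuring 2.66 Å at the transition state. The forecast of 2.48 Å for S6-C3 was 0.18 Å too short.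

And the bond on the other side of the array? Its final length is the yardstick, and the product carries N2-C4 measuring 1.43 Å at the product end of the path. The calculation then places the two atoms at N2-C4 measuring 2.24 Å at the transition state. The forecast of 2.22 Å for N2-C4 was 0.02 Å too short, which counts as a hit.

Distances leave the energy open, and an energy means little until its footing is stated. How high is the climb to this structure? For all energies here, unless something else is named, barriers are counted from the reactant at its lowest located minimum and given in electronic energy, in the gas phase, at B3LYP-D3(BJ)/def2-TZVP//B3LYP-D3(BJ)/def2-SVP. For this step the calculation gives a barrier that comes to 12.7 kcal/mol above the reactant at its lowest located minimum, in electronic energy at B3LYP-D3(BJ)/def2-TZVP//B3LYP-D3(BJ)/def2-SVP in the gas phase. The blind forecast of 24.0 kcal/mol for the barrier in electronic energy above the reactant at its lowest located minimum at B3LYP-D3(BJ)/def2-TZVP//B3LYP-D3(BJ)/def2-SVP in the gas phase was 11.3 kcal/mol too high.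

The far end of the path deserves a check as well. The step closes with a reaction energy of -12.7 kcal/mol between the reactant and the product, each at its lowest located minimum, in electronic energy at B3LYP-D3(BJ)/def2-TZVP//B3LYP-D3(BJ)/def2-SVP in the gas phase.

A length still leaves one question unanswered: how much of each bond is present at the saddle point? Before any answer, the terms need fixing: by bond order is meant the Wiberg bond order in the IAO basis, by charge the IAO charge, at B3LYP-D3(BJ)/def2-SVP. The two bonds that are made and broken stand as S6-C3 with a bond order of 0.28 at the transition state and N2-C4 with a bond order of 0.24. The remaining bonds of the array need a look too, and the same structure has C8-S6 with a bond order of 1.50 and N2-C8 with a bond order of 2.43. Beside them stand C3-C9 with a bond order of 1.43 and C9-C4 with a bond order of 1.50.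

What happens to the charges on the atoms involved? The sulfur opens as S6 with a charge of 0.21 e at the reactant end of the path and reaches S6 with a charge of -0.03 e at the transition state. The nitrogen opens as N2 with a charge of -0.23 e at the reactant end of the path and reaches N2 with a charge of -0.30 e at the transition state. Its carbon partner opens as C4 with a charge of -0.26 e at the reactant end of the path and reaches C4 with a charge of -0.14 e at the transition state.

How far has each bond travelled along its own change? S6-C3 stands at 68% of its change in bond order, and N2-C4 stands at 24% of its change in bond order. At the transition state, N2-C4 is less advanced than S6-C3, and along the path S6-C3 changes before N2-C4. Along the path the bonds change in one stage. On average the two forming and breaking bonds stand at 46% of their change in bond order at the transition state.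

What, then, is the look of the saddle as a whole? The blind forecast that the transition state would be central holds: the transition state is central. On the same geometries the more reliable ωB97M-V/def2-TZVP gives this step a barrier of 22.7 kcal/mol and a reaction energy of -8.1 kcal/mol.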